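What happens to the barrier when the methyl group on this alkyne is swapped for a methoxy group?

Let us begin with what the drawings tell us. The ketene `COC(OC)[C:1](=[C:3]=[O:8])[C:9](C)=[O:5]` has its central carbon C3 doubly bonded to C1 and to O8. C1 also carries a dimethoxymethyl group and the acetyl carbon C9, and the oxygen on C9 is O5. The alkyne is `[CH:4]#[C:10]OC` in the methoxy member and `[CH:4]#[C:10]C` in the methyl member. Its terminal carbon is C4, and the carbon that holds the varied group is C10. Two bonds form, O5-C10 and C3-C4. The one change therefore sits directly on an atom that gains a bond.

Before any numbers, consider what a forecaster made of these structures. The forecaster reasoned that C3 would be strongly electrophilic. It expected a polarised, electron-rich alkyne to react with a low barrier. The forecaster argued that a methoxy oxygen on C10 would push electron density onto C4. That should make C4 a good nucleophile toward C3 and leave C10 ready to accept O5. The forecaster judged that a methyl group would give the same polarisation in a weak form. The forecaster concluded that the methoxy member would have the clearly lower barrier. It also guessed the size of the gap.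

Now to the energies: barriers are counted from the separated molecules; unless something else is named they are given in electronic energy, in the gas phase, at ωB97M-V/def2-TZVP//B3LYP-D3(BJ)/def2-SVP. On the order of the two members, the blind forecast that the methoxy member would have the lower barrier holds: the barrier in electronic energy above the separated molecules at ωB97M-V/def2-TZVP//B3LYP-D3(BJ)/def2-SVP in the gas phase for the methyl member, 20.8 kcal/mol, is higher than that for the methoxy member, 13.2 kcal/mol. As for the size of the gap, the blind forecast of 6.0 kcal/mol for the gap by which the methoxy member would lie below the other, both barriers taken in electronic energy above the separated molecules at ωB97M-V/def2-TZVP//B3LYP-D3(BJ)/def2-SVP in the gas phase, came out 1.6 kcal/mol too small, which counts as a hit. The barrier in electronic energy above the separated molecules at ωB97M-V/def2-TZVP//B3LYP-D3(BJ)/def2-SVP in the gas phase of the methoxy member lies 7.6 kcal/mol below that of the methyl member.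

Next we look inside each transition state. For what comes now, bond orders are Wiberg bond orders in the IAO basis and charges are IAO charges, at B3LYP-D3(BJ)/def2-SVP. The bond that ends on the substituted carbon is O5-C10, so we take it up straight away. O5-C10 at the transition state of the methoxy member, 2.56 Å, is longer than that bond at the transition state of the methyl member, 2.37 Å. The second new bond ends on the neighbour of that carbon. C3-C4 at the transition state of the methoxy member, 2.04 Å, is longer than that bond at the transition state of the methyl member, 1.98 Å. Now compare the two bonds within each member: C3-C4 is further along than O5-C10 at the transition state of the methoxy member, and C3-C4 is further along than O5-C10 at the transition state of the methyl member. On the position along the path, the transition state is early in both members.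

Let us go through the charges atom by atom, beginning with the carbon that holds the group. The charge on C10 at the transition state of the methyl member, 0.14 e, is more negative than that at the transition state of the methoxy member, 0.28 e. At the terminal alkyne carbon, the charge on C4 at the transition state of the methoxy member, -0.31 e, is more negative than that at the transition state of the methyl member, -0.25 e. On the ketene side, the charge on C3 at the transition state of the methyl member, 0.41 e, is more negative than that at the transition state of the methoxy member, 0.44 e.

The step ends at `COc1cc(=O)c(C(OC)OC)c(C)o1` for the methoxy member and at `COC(OC)c1c(C)oc(C)cc1=O` for the methyl member. The reaction energy in electronic energy between the separate, relaxed molecules of the two sides at ωB97M-V/def2-TZVP//B3LYP-D3(BJ)/def2-SVP in the gas phase for the methoxy member, -71.7 kcal/mol, is lower than that for the methyl member, -59.5 kcal/mol. A second pair of barriers comes from the geometry level, where the barrier in electronic energy above the separated molecules at B3LYP-D3(BJ)/def2-SVP in the gas phase for the methoxy member, 6.3 kcal/mol, is lower than that for the methyl member, 13.7 kcal/mol.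

One reacting atom remains, the carbonyl oxygen. The charge on O5 at the transition state of the methyl member, -0.46 e, is more positive than that at the transition state of the methoxy member, -0.51 e.

Which way does the barrier go with the charge on O5 in this pair?

In this pair the lower barrier in electronic energy above the separated molecules at ωB97M-V/def2-TZVP//B3LYP-D3(BJ)/def2-SVP in the gas phase goes with the more negative charge on O5 at the transition state.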